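Start with the frontier orbitals of the two molecules in this reaction: `FC(F)[C:5]#[N+:3][S-:6].O=S(=O)(c1ccc(Cl)cc1)[C:2]#[N:4]>>O=S(=O)(c1ccc(Cl)cc1)[c:2]1[s:6][n:3][c:5](C(F)F)[n:4]1`. Partner A is `FC(F)[C:5]#[N+:3][S-:6]`, which bears N3, C5 and S6, and partner B is `[N:4]#[C:2]S(=O)(=O)c1ccc(Cl)cc1`, which bears C2 and N4. On partner A the calculation places the HOMO of partner A at -6.7 eV at B3LYP-D3(BJ)/def2-SVP and the LUMO of partner A at -1.5 eV at B3LYP-D3(BJ)/def2-SVP. Partner B has the HOMO of partner B at -7.9 eV at B3LYP-D3(BJ)/def2-SVP and the LUMO of partner B at -2.4 eV at B3LYP-D3(BJ)/def2-SVP. Which pairing of a filled orbital with an empty one lies closer in energy? The gap from the HOMO of partner A to the LUMO of partner B at B3LYP-D3(BJ)/def2-SVP, 4.2 eV, is smaller than the gap from the HOMO of partner B to the LUMO of partner A at B3LYP-D3(BJ)/def2-SVP, 6.5 eV. That leaves a question for later: which partner actually gives up electrons once the two molecules meet?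

Now the drawn structures. As drawn, from left to right, this step is a 1,3-dipolar cycloaddition of a nitrile sulfide to a nitrile. Two bonds form, C5-N4 and S6-C2. Partner A brings a chain of carbon, nitrogen and sulfur, partner B brings its triple bond, and the product is a five-membered ring. C5 carries the difluoromethyl group and C2 carries the sulfonyl group with its chlorophenyl ring, and both carbons keep these groups in the product. C5-N3 and N4-C2 are triple bonds as drawn on the left, and both end up inside the ring. How long are the new contacts at the saddle point, how far has each bond come, and what has become of the two triple bonds?

The optimised structure has C5-N4 at 2.31 Å and S6-C2 at 2.50 Å at the transition state. The finished ring shows C5-N4 at 1.37 Å at the product end of the path and S6-C2 at 1.74 Å. Bond orders are Wiberg bond orders in the IAO basis and charges are IAO charges, at B3LYP-D3(BJ)/def2-SVP. C5-N4 has covered 13% of the way to its product bond order at the transition state, and S6-C2 has covered 21% of the way to its product bond order. On average the two forming bonds stand at 17% of their change in bond order. The two triple bonds of the partners appear with a C5-N3 bond order of 2.30 and an N4-C2 bond order of 2.63. The saddle point is early, and the path runs in one stage.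

Back to the electrons: which way have they moved by this point? Partner A has given up 0.19 e of charge at the transition state, and partner B has taken up 0.19 e of charge at the transition state.

Each partner has to change shape to reach this point, and the next question is what that costs. Energies are given in electronic energy at ωB97M-V/def2-TZVP//B3LYP-D3(BJ)/def2-SVP in the gas phase, unless something else is named, and a barrier is counted from the complex of the two partners. The electronic distortion energy of partner A at B3LYP-D3(BJ)/def2-SVP in the gas phase, 11.1 kcal/mol, is larger than that of partner B, 5.3 kcal/mol. Set against that cost is an electronic interaction energy of -20.8 kcal/mol between the two distorted partners at the transition state at B3LYP-D3(BJ)/def2-SVP in the gas phase. How high, then, is the climb from the complex to the saddle point? The calculation gives a barrier of 6.2 kcal/mol in electronic energy above the complex of the two partners at ωB97M-V/def2-TZVP//B3LYP-D3(BJ)/def2-SVP in the gas phase. Where does the step end, once the ring has closed? The path closes with a reaction energy of -65.1 kcal/mol in electronic energy between the minima at the two ends of the path at ωB97M-V/def2-TZVP//B3LYP-D3(BJ)/def2-SVP in the gas phase.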